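The forecaster thought first of a methyl group on the move. Let us put the ring on the board so we all see the same thing: `C[C:6]1([CH3:3])C[C:9](O)=[N:1][O:2]1` goes to `C[C-:6]1C[C@@:9](O)([CH3:3])[N:1]=[O+:2]1`. It is a five-membered ring. C6 is the quaternary carbon beside the ring oxygen O2 and carries two methyl groups, one of them C3. C9 carries the hydroxyl group and is drawn with a double bond to N1. In the step, C6-C3 breaks and C3-C9 forms. The product is drawn with a negative formal charge on C6 and a positive one on O2.

Now the reasoning from the structures alone. The forecaster pictured the methyl group bridging C6 and C9 at the saddle point, and it thought that the one bonding orbital of the methyl carbon would be shared between the two carbons. The forecaster reasoned that a carbanion on a saturated carbon beside oxygen would be a poor place for negative charge. It reasoned that C9 could take the methyl group only by pushing its pi electrons toward nitrogen, and it mistakenly sent them on to the ring oxygen, which in fact donates a lone pair and ends up formally positive. The forecaster judged that a charge-separated product of this kind should lie high above the neutral ring, so it expected a late transition state. The new bond was expected to be already fairly short, and the old bond was expected to be stretched beyond a normal single bond. With nothing around to stabilise either charge, the forecaster argued that the barrier should be beyond thermal reach.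

Let us go to the geometry now. We start from a C6-C3 distance of 1.53 Å at the reactant end of the path, and the new bond ends as a C3-C9 distance of 1.52 Å at the product end of the path. At the saddle point the calculation gives 2.06 Å for C3-C9 and 2.39 Å for C6-C3 at the transition state. The reacting atoms there form a ring of four atoms, and the path has a single stage.

How far has each bond changed? A word on terms before we write anything down: by bond order is meant the Wiberg bond order in the IAO basis, by charge the IAO charge, at B3LYP-D3(BJ)/def2-SVP. The calculation gives a C3-C9 bond order of 0.48 at the transition state and a C6-C3 bond order of 0.32. In terms of progress, C3-C9 has covered 48% of the way to its product bond order, and C6-C3 has covered 68% of the way to its product bond order. For the pair, on average the two forming and breaking bonds stand at 58% of their change in bond order. The two ring bonds next to the migration show a C6-O2 bond order of 1.24 and a C9-N1 bond order of 1.33.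

Where does the charge sit on the travelling carbon? The calculation gives -0.39 e on C3 at the reactant end of the path and then -0.51 e on C3 at the transition state. On the carbon it leaves we find 0.23 e on C6 at the reactant end of the path and 0.23 e on C6 at the transition state.

Now we need energies, and a convention for them: energies are given in electronic energy at ωB97M-V/def2-TZVP//B3LYP-D3(BJ)/def2-SVP in the gas phase, unless something else is named, and a barrier is counted from the minimum at the reactant end of the path. For the product end the calculation gives a reaction energy of 45.4 kcal/mol in electronic energy between the minima at the two ends of the path at ωB97M-V/def2-TZVP//B3LYP-D3(BJ)/def2-SVP in the gas phase. For the climb, on this one geometry the barrier in electronic energy above the minimum at the reactant end of the path in the gas phase comes to 78.7 kcal/mol at B3LYP-D3(BJ)/def2-SVP, 83.4 kcal/mol at M06-2X/def2-TZVP and 82.7 kcal/mol at ωB97M-V/def2-TZVP.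

That leaves the four items, one at a time. On the position of the saddle point: the blind forecast that the transition state would be late does not hold: the transition state is central. On the forming bond: the blind forecast of 1.95 Å for C3-C9 at the transition state came out 0.11 Å too short, which counts as a hit. On the breaking bond: the forecast of 2.20 Å for C6-C3 came out 0.19 Å too short. On the height of the climb: the blind forecast of 85.0 kcal/mol for the barrier in electronic energy above the minimum at the reactant end of the path at ωB97M-V/def2-TZVP//B3LYP-D3(BJ)/def2-SVP in the gas phase came out 2.3 kcal/mol too high.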